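`Fc1cccc(-[c:1]2cc[c:7]([O:9][CH2:3][CH:8]=[CH2:10])[cH:11][cH:6]2)c1`

All right, let us put the drawing on the board and read it. O9 sits on the ring carbon C7 and carries an allyl group: C3 is the methylene end bonded to O9, C8 is the middle carbon, and C10 is the terminal carbon. C11 is the ring carbon next to C7 and bears a hydrogen, with C6 as its other ring neighbour. C1 stands across the ring from C7 and carries the fluorophenyl group. Here is the step as drawn: `Fc1cccc(-[c:1]2cc[c:7]([O:9][CH2:3][CH:8]=[CH2:10])[cH:11][cH:6]2)c1>>Fc1cccc([C:1]2=[CH:6][C@@H:11]([CH2:10][CH:8]=[CH2:3])[C:7](=[O:9])C=C2)c1`.

The step drawn here, read from left to right, is a Claisen-type [3,3]-sigmatropic rearrangement of an allyl vinyl or allyl aryl ether, sulfide or amine.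

We read off the drawing that C11-C10 forms and O9-C3 breaks. C7-O9 rises to a double bond. In the allyl unit, C3-C8 rises to a double bond and C8-C10 drops to a single bond. The ring of the transition state holds the six atoms C11, C7, O9, C3, C8 and C10, and on this path they lie roughly as in the boat form of cyclohexane.

Before any numbers, here is what a forecaster would expect from these drawings. The forecaster reasoned that the six atoms reorganize in one continuous motion, so it expected a single stage with no intermediate. The forecaster expected O9-C3 to run ahead of C11-C10 along the path. It reasoned that the cost of forming the dienone would be deferred. The forecaster judged the dienone to lie above the ether in energy, and it expected the transition state to resemble the product and sit late. The forecaster reasoned that a boat should cost more than a chair, through eclipsing and poorer orbital alignment. It judged the fluorophenyl group on C1 too remote to change the barrier much.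

Now we walk the path. To keep our energies straight, barriers are counted from the minimum at the reactant end of the path; unless something else is named they are given in electronic energy, in the gas phase, at B3LYP-D3(BJ)/def2-SVP. For the bonds, charges are IAO charges and bond orders are Wiberg bond orders in the IAO basis.

Our eyes go to C11-C10 and O9-C3. In the calculation, at 25% of the stretch of the path in which the bonds change the electronic energy at B3LYP-D3(BJ)/def2-SVP in the gas phase is 29.4 kcal/mol above the minimum at the reactant end of the path, with C11-C10 at 2.57 Å (bond order 0.09), O9-C3 at 1.84 Å (0.62).

How many stages does the path have? The blind forecast that the path would run in one stage holds: the path has a single stage.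

Where does the transition state lie? The transition state lies at 55% of the stretch of the path in which the bonds change. The blind forecast that the transition state would be late does not hold: judged by how far the bond changes have come at the transition state, 55% on average (under 40% early, over 60% late), the transition state is central; the per cent of the stretch says where it lies on the way, which is another measure.

Do O9-C3 and C11-C10 change together, or one after the other? The blind forecast that O9-C3 would change before C11-C10 along the path holds: along the path C11-C10 lags behind O9-C3. O9-C3 is half changed at 35% of the stretch of the path in which the bonds change, and C11-C10 is half changed at 66% of that stretch.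

How high is the saddle point? The calculation gives a barrier of 44.8 kcal/mol in electronic energy above the minimum at the reactant end of the path at ωB97M-V/def2-TZVP//B3LYP-D3(BJ)/def2-SVP in the gas phase. Beside it stands a barrier of 37.5 kcal/mol in electronic energy above the minimum at the reactant end of the path at B3LYP-D3(BJ)/def2-SVP in the gas phase. The blind forecast of 38.0 kcal/mol for the barrier in electronic energy above the minimum at the reactant end of the path at B3LYP-D3(BJ)/def2-SVP in the gas phase was 0.5 kcal/mol too high, which counts as a hit.

Now we look again at C11-C10 and O9-C3. At 98% of the stretch of the path in which the bonds change the electronic energy at B3LYP-D3(BJ)/def2-SVP in the gas phase is 24.4 kcal/mol above the minimum at the reactant end of the path, with C11-C10 at 1.69 Å (bond order 0.85), O9-C3 at 2.57 Å (0.02). At 98% of that stretch the path is not yet at its end: the energy there lies 11.8 kcal/mol above the minimum at the product end of the path. The calculation closes with a reaction energy in electronic energy between the minima at the two ends of the path at B3LYP-D3(BJ)/def2-SVP in the gas phase that comes to 12.6 kcal/mol.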